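How does `C=[N+](C)[N-]C(C)=O` add to `C#CCc1ncco1`: which end goes to which, and how high is the barrier each way?

Let us begin with what the drawings show. In `CC(=O)[N-:1][N+:3](C)=[CH2:5]` the acetyl group sits on N1, which carries the formal negative charge. Its neighbour N3 carries the formal positive charge and a methyl group, and N3 is double-bonded to C5, a bare methylene end. In `c1coc(C[C:7]#[CH:9])n1` the triple bond joins C7 to C9. C9 bears a hydrogen, while C7 bears a methylene group. That methylene group leads to a five-membered ring with one oxygen and one nitrogen in it.

The dipole has two different ends and the alkyne has two different ends, so there are two ways of joining them. One path, the substituted carbon at nitrogen path, forms C5-C9 and N1-C7 and gives `CC(=O)[N:1]1[C:7](Cc2ncco2)=[CH:9][CH2:5][N:3]1C`. The other, the substituted carbon at carbon path, forms C5-C7 and N1-C9 and gives `CC(=O)[N:1]1[CH:9]=[C:7](Cc2ncco2)[CH2:5][N:3]1C`. The names say where the substituted carbon C7 ends up: bonded to N1 on one path and to C5 on the other. Each path forms two bonds and closes a five-membered ring. In both, C5-N3 drops to a single bond. Each new ring keeps a double bond between C7 and C9.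

What would someone expect from the structures alone? The forecaster reasoned that the acetyl group would pull the negative charge of N1 into its carbonyl. It reasoned that N1 would then be a weakly nucleophilic end and that C5 would be the more reactive one. The forecaster judged that the group on C7 would polarise the alkyne only weakly. It thought that C9 would be the more reactive and less encumbered alkyne end. The forecaster reasoned that joining C5 to C9 would pair the two most reactive ends. The rival path should ask the sluggish nitrogen to meet the alkyne terminus and should bring the substituted carbon next to C5. The forecaster expected that the substituted carbon at nitrogen path would have the lower barrier.

What follows is electronic energy at ωB97M-V/def2-TZVP on geometries from B3LYP-D3(BJ)/def2-SVP in the gas phase, with each barrier counted from the separated molecules, wherever nothing else is named. The blind forecast that the substituted carbon at nitrogen path would have the lower barrier does not hold: the barrier in electronic energy above the separated molecules at ωB97M-V/def2-TZVP//B3LYP-D3(BJ)/def2-SVP in the gas phase on the substituted carbon at nitrogen path, 10.3 kcal/mol, and that on the substituted carbon at carbon path, 11.1 kcal/mol, are about the same.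

Put as a gap, in the calculation the barrier in electronic energy above the separated molecules at ωB97M-V/def2-TZVP//B3LYP-D3(BJ)/def2-SVP in the gas phase of the substituted carbon at carbon path and that of the substituted carbon at nitrogen path lie 0.8 kcal/mol apart, which counts as about the same. The substituted carbon at nitrogen path and the substituted carbon at carbon path lie too close to name a winner.

Next come the two saddle points themselves, and we need two measures to describe them. By bond order is meant the Wiberg bond order in the IAO basis, by charge the IAO charge, at B3LYP-D3(BJ)/def2-SVP.

How far have the new bonds come? C5-C9 stands at 34% of its change in bond order at the transition state of the substituted carbon at nitrogen path, and N1-C7 stands at 21% of its change in bond order. Now the rival path. C5-C7 stands at 28% of its change in bond order at the transition state of the substituted carbon at carbon path, and N1-C9 stands at 23% of its change in bond order. Seen side by side, the transition state is early in both paths.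

Now look at the charges, beginning with the two ends of the dipole. The charge on C5 at the transition state of the substituted carbon at nitrogen path, -0.14 e, and that at the transition state of the substituted carbon at carbon path, -0.16 e, are about the same. At the other end of the dipole, the charge on N1 at the transition state of the substituted carbon at carbon path, -0.31 e, is more positive than that at the transition state of the substituted carbon at nitrogen path, -0.34 e.

The alkyne carbons deserve the same look. They carry -0.25 e on C9 at the transition state of the substituted carbon at nitrogen path and 0.01 e on C7. On the rival path the same two carbons carry -0.17 e on C9 at the transition state of the substituted carbon at carbon path and -0.09 e on C7.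

What about the two products? The reaction energy in electronic energy between the separate, relaxed molecules of the two sides at ωB97M-V/def2-TZVP//B3LYP-D3(BJ)/def2-SVP in the gas phase on the substituted carbon at nitrogen path, -65.2 kcal/mol, and that on the substituted carbon at carbon path, -65.2 kcal/mol, are about the same.

One last pair of barriers remains, taken from the calculation that supplied the geometries. The barrier in electronic energy above the separated molecules at B3LYP-D3(BJ)/def2-SVP in the gas phase on the substituted carbon at carbon path, 5.3 kcal/mol, is higher than that on the substituted carbon at nitrogen path, 3.9 kcal/mol.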